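`[H]/N=[CH:1]\[C:2](=C)[CH:7](O)[O:9]C`

C1-O9 has to form, while C2-C1 has to break and C7-O9 has to break, and the reaction is `[H]/N=[CH:1]\[C:2](=C)[CH:7](O)[O:9]C>>C=[C:2]=[CH:7]O.[H]/N=[CH:1]\[O:9]C`. The steps classed with this one are steps that start from one molecule, taken from two public data sets and computed anew; they share one pattern of bonds with it: a carbon-oxygen bond forms, a carbon-carbon bond breaks, a carbon-oxygen bond breaks and a carbon-carbon single bond becomes a double bond. The sorting looks at the changing bonds and at which of them share an atom, at nothing beyond in the molecule; the members hold up to 10 non-hydrogen atoms. The reactant is a single open chain: C2 stands between C1 and C7 and carries a methylene end through a double bond. C1 is an imine carbon, with one hydrogen and a double bond to a nitrogen that bears its own hydrogen. C7 is a saturated carbon that bears one hydrogen, a hydroxyl group and O9. O9 in turn bears a methyl group. O9 is the atom that changes partners: C7-O9 breaks and C1-O9 forms. C2-C1 breaks in the same step, and C7-C2 rises to a double bond. At the saddle point the reacting atoms C1, C2, C7 and O9 form a ring of four atoms. The one molecule comes apart into two. One product is a hydroxyallene: C2 now has double bonds on both sides, to its methylene end and to C7, and C7 bears the hydroxyl group and its hydrogen. The other product has the new C1-O9 bond: C1 now bears the methoxy group beside its imine nitrogen and hydrogen. Both barriers are electronic energies in the gas phase, counted from the minimum at the reactant end of the path, on geometries from B3LYP-D3(BJ)/def2-SVP. The barrier of this step: 80.3 kcal/mol at M06-2X/def2-TZVP; 78.1 kcal/mol at ωB97M-V/def2-TZVP; the move, -2.2 kcal/mol. Its class, 343 steps computed alike, has a median of -2.2 kcal/mol for that change, with eight of ten from -3.1 kcal/mol to -0.5 kcal/mol: this step lies inside that span. For a next step computed alike expect the barrier at ωB97M-V/def2-TZVP within 1.7 kcal/mol of its barrier at M06-2X/def2-TZVP plus the class's median: it held in eight of ten or more of these steps. Taken as it is, this step's barrier at M06-2X/def2-TZVP misses the one at ωB97M-V/def2-TZVP by 2.2 kcal/mol; the class's median added gives a sum of 78.1 kcal/mol, 0.0 kcal/mol away: within the allowance. The 343 steps counted include this step.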